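Read from the drawing, an acetyl group and a trimethylsilyl group stand at the two ends of a carbon-carbon triple bond, and the second molecule is a chain of three atoms: `[N-:3]=[N+:8]=[O:6].CC(=O)[C:4]#[C:7][Si](C)(C)C>>CC(=O)[c:4]1[n:3][n:8][o:6][c:7]1[Si](C)(C)C`.

The step drawn here, read from left to right, is a 1,3-dipolar cycloaddition of nitrous oxide to an alkyne.

What is each molecule? On the left, nitrous oxide is the open chain N3, N8, O6, with a formal negative charge on N3 and a formal positive charge on N8. Beside it stands the alkyne, with C4 and C7 as its two triple-bonded carbons. On the right there is one molecule, neutral as drawn, built on a five-membered ring of two carbons, two nitrogens and one oxygen.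

What sits at the reacting atoms? C4 carries the acetyl group through its carbonyl carbon, and C7 carries the trimethylsilyl group through silicon. N3 and O6, the two ends of the chain, carry no substituent on either side.

Which bonds are new? Two bonds form: O6-C7 joins the oxygen end of the chain to the silyl-bearing carbon, and N3-C4 joins the nitrogen end to the acetyl-bearing carbon.

Which bonds are gone? No link between two atoms is lost outright. O6-N8 drops to a single bond. C7-C4, a triple bond on the left, is a ring bond on the right, and N8-N3, drawn double on the left, is a ring bond too.

One set of geometries, optimised at B3LYP-D3(BJ)/def2-SVP, serves both levels; the comparison is of electronic energies in the gas phase; a reaction energy is the difference between the separate, relaxed molecules of the two sides.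

The reaction energy of this step is -42.4 kcal/mol at M06-2X/def2-TZVP, -45.4 kcal/mol at ωB97M-V/def2-TZVP; that is a shift of -3.0 kcal/mol.

Among the 56 steps counted for this class, the median shift is -3.4 kcal/mol, with eight of ten between -3.9 kcal/mol and -3.1 kcal/mol; among those counted, this step lies over that span.

On a further step of the class, the class's rule gives its reaction energy at ωB97M-V/def2-TZVP as the one at M06-2X/def2-TZVP less 3.4 kcal/mol; the margin is 0.5 kcal/mol (how far the span above reaches from its median); the margin is on the shift between the two levels alone, not on how accurate either level is.

Worked on this step, -42.4 kcal/mol less 3.4 kcal/mol makes -45.8 kcal/mol, against -45.4 kcal/mol at ωB97M-V/def2-TZVP, 0.4 kcal/mol away, inside the margin; a step beyond the span's end nearer the median can still lie inside the margin, which is the span's longer side.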